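The alcohol `FC(F)[CH2:9][OH:1]` carries a difluoromethyl group on C9, which also bears O1 and H9, while the imine `CC(C)/[CH:7]=[N:6]/C` has an isopropyl group on C7 and a methyl group on N6. The whole step is `FC(F)[CH2:9][OH:1].CC(C)/[CH:7]=[N:6]/C>>FC(F)[CH:9]=[O:1].CC(C)[CH2:7][NH:6]C`. As drawn, from left to right, this step is an uncatalysed transfer of two hydrogens from an alcohol to an imine. H9 passes from C9 to C7, and H1 passes from O1 to N6. H9-C9 and O1-H1 break, H9-C7 and H1-N6 form, C9-O1 rises to a double bond and C7-N6 drops to a single bond.

From these structures the forecaster reasoned that the fluorines would leave H9 poorly hydridic. The forecaster expected them to push the barrier of this neutral double transfer upward. For the overall energy, the forecaster reasoned that oxidising the alcohol should cost energy and that reducing the imine should return somewhat more. The forecaster also expected the fluorines to penalise the aldehyde, which would trim that gain and still leave the exchange downhill.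

The setting, unless another is named: electronic energy, ωB97M-V/def2-TZVP//B3LYP-D3(BJ)/def2-SVP, the gas phase, with a barrier measured from the separated molecules. The calculation places the saddle point at a 27.1 kcal/mol barrier above the separated molecules, in electronic energy at ωB97M-V/def2-TZVP//B3LYP-D3(BJ)/def2-SVP in the gas phase. The blind forecast of 38.0 kcal/mol for the barrier in electronic energy above the separated molecules at ωB97M-V/def2-TZVP//B3LYP-D3(BJ)/def2-SVP in the gas phase proved 10.9 kcal/mol too high.

Zero-point energy comes next, with a 25.8 kcal/mol barrier above the separated molecules, in electronic energy with zero-point energy at ωB97M-V/def2-TZVP//B3LYP-D3(BJ)/def2-SVP in the gas phase. Thermal correction to the enthalpy brings a 25.3 kcal/mol barrier above the separated molecules, in enthalpy at ωB97M-V/def2-TZVP//B3LYP-D3(BJ)/def2-SVP in the gas phase. The free energy of activation is the Gibbs free energy of the saddle point minus that of the separated molecules in their standard state. In that quantity the calculation arrives at a 38.4 kcal/mol barrier above the separated molecules, in free energy (harmonic, 1 atm) at ωB97M-V/def2-TZVP//B3LYP-D3(BJ)/def2-SVP in the gas phase. A separate treatment of the low modes brings a 39.2 kcal/mol barrier above the separated molecules, in free energy (low modes after Grimme, 1 atm) at ωB97M-V/def2-TZVP//B3LYP-D3(BJ)/def2-SVP in the gas phase. A change of standard state brings a 36.5 kcal/mol barrier above the separated molecules, in free energy (harmonic, 1 M) at ωB97M-V/def2-TZVP//B3LYP-D3(BJ)/def2-SVP in the gas phase. The same change applied to the low-mode treatment brings a 37.3 kcal/mol barrier above the separated molecules, in free energy (low modes after Grimme, 1 M) at ωB97M-V/def2-TZVP//B3LYP-D3(BJ)/def2-SVP in the gas phase.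

The level of theory is the next thing to vary, on unchanged geometries. On the geometries optimised at B3LYP-D3(BJ)/def2-SVP, the saddle point's and those of the minima on both sides, the barrier in electronic energy above the separated molecules in the gas phase comes to 16.2 kcal/mol at B3LYP-D3(BJ)/def2-SVP, 27.0 kcal/mol at M06-2X/6-311+G(d,p), 20.6 kcal/mol at PBE0-D3(BJ)/def2-TZVP, 25.1 kcal/mol at ωB97X-D/def2-TZVP and 27.1 kcal/mol at ωB97M-V/def2-TZVP. Taking the levels in turn, with B3LYP-D3(BJ)/def2-SVP as the reference, M06-2X/6-311+G(d,p)//B3LYP-D3(BJ)/def2-SVP gives a barrier, counted from the separated molecules, that is 10.8 kcal/mol higher, in electronic energy in the gas phase. For the second comparison, with B3LYP-D3(BJ)/def2-SVP as the reference, PBE0-D3(BJ)/def2-TZVP//B3LYP-D3(BJ)/def2-SVP gives a barrier, counted from the separated molecules, that is 4.4 kcal/mol higher, in electronic energy in the gas phase. The third comparison completes the set: with B3LYP-D3(BJ)/def2-SVP as the reference, ωB97X-D/def2-TZVP//B3LYP-D3(BJ)/def2-SVP gives a barrier, counted from the separated molecules, that is 8.9 kcal/mol higher, in electronic energy in the gas phase.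

Solvent comes last, in four continuum treatments. First, the barrier, counted from the separated molecules, moves by 0.7 kcal/mol on the way from the gas phase into a conductor-like polarizable continuum model of acetonitrile, at B3LYP-D3(BJ)/def2-SVP, in electronic energy: the two values count as about the same. Second, the barrier, counted from the separated molecules, moves by 0.8 kcal/mol on the way from the gas phase into the SMD (solvation model based on density) continuum model of acetonitrile, at B3LYP-D3(BJ)/def2-SVP, in electronic energy: the two values count as about the same. Third, the barrier, counted from the separated molecules, moves by 0.4 kcal/mol on the way from the gas phase into a conductor-like polarizable continuum model of toluene, at B3LYP-D3(BJ)/def2-SVP, in electronic energy: the two values count as about the same. Fourth, the barrier, counted from the separated molecules, moves by 0.5 kcal/mol on the way from the gas phase into the SMD (solvation model based on density) continuum model of toluene, at B3LYP-D3(BJ)/def2-SVP, in electronic energy: the two values count as about the same.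

The step ends with a 12.4 kcal/mol reaction energy between the minima at the two ends of the path, in electronic energy at ωB97M-V/def2-TZVP//B3LYP-D3(BJ)/def2-SVP in the gas phase. The geometry's own level gives a 12.4 kcal/mol reaction energy between the minima at the two ends of the path, in electronic energy at B3LYP-D3(BJ)/def2-SVP in the gas phase. The separated products show a 4.7 kcal/mol reaction energy between the separate, relaxed molecules of the two sides, in electronic energy at ωB97M-V/def2-TZVP//B3LYP-D3(BJ)/def2-SVP in the gas phase. The blind forecast of -4.0 kcal/mol for the reaction energy in electronic energy between the separate, relaxed molecules of the two sides at ωB97M-V/def2-TZVP//B3LYP-D3(BJ)/def2-SVP in the gas phase proved 8.7 kcal/mol too low.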